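Which carbon of the triple bond ends up on the carbonyl carbon? I start with the two molecules. One is `O=[C:4]=[C:6](F)F`. C4 is its carbonyl carbon, and C6 carries two fluorines. The other is `N#CC[C:5]#[C:9]C(F)(F)F`. Its triple bond joins C5 and C9. C5 carries the cyanomethyl group. C9 carries the trifluoromethyl group. I call C5 the lighter-group carbon and C9 the heavier-group carbon.

Each of these two carbons has to take up one carbon of the other molecule. That leaves two ways to pair them, and I write both down. The lighter-group carbon to carbonyl carbon path is `O=[C:4]=[C:6](F)F.N#CC[C:5]#[C:9]C(F)(F)F>>N#CC[C:5]1=[C:9](C(F)(F)F)[C:6](F)(F)[C:4]1=O`. Here C4-C5 forms and C6-C9 forms. The heavier-group carbon to carbonyl carbon path leads to `N#CC[C:5]1=[C:9](C(F)(F)F)[C:4](=O)[C:6]1(F)F`. Here C4-C9 forms and C6-C5 forms. In both products C6-C4 is a single bond and C5-C9 is a double bond. Both products hold a four-membered ring. The two rings differ in one thing: the carbon of the old triple bond that stands next to the carbonyl carbon bears the cyanomethyl group in one ring and the trifluoromethyl group in the other.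

Three things are open. What do the new bonds look like at each transition state? How high is each barrier? Can the two paths be told apart at all?

One term I pin down now: by bond order is meant the Wiberg bond order in the IAO basis, at B3LYP-D3(BJ)/def2-SVP.

I walk the path that joins C4 to C5. The calculation finds 2.76 Å for C6-C9 and 1.96 Å for C4-C5 at the transition state of the lighter-group carbon to carbonyl carbon path. How far has each new bond come? C6-C9 has made 10% of its change in bond order, and C4-C5 has made 34% of its change in bond order.

Now I walk the path that joins C4 to C9. The saddle point shows 2.82 Å for C6-C5 and 1.98 Å for C4-C9 at the transition state of the heavier-group carbon to carbonyl carbon path. I ask the same question of these two bonds. C6-C5 has made 10% of its change in bond order, and C4-C9 has made 34% of its change in bond order.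

Time for the heights. I fix the convention here: energies are given in electronic energy at ωB97M-V/def2-TZVP//B3LYP-D3(BJ)/def2-SVP in the gas phase and a barrier is counted from the separated molecules, unless something else is named. Both paths start from the same two molecules. I set the two barriers side by side. In the calculation, the barrier in electronic energy above the separated molecules at ωB97M-V/def2-TZVP//B3LYP-D3(BJ)/def2-SVP in the gas phase on the lighter-group carbon to carbonyl carbon path, 12.5 kcal/mol, and that on the heavier-group carbon to carbonyl carbon path, 12.6 kcal/mol, are about the same. I state the gap on its own as well. The barrier in electronic energy above the separated molecules at ωB97M-V/def2-TZVP//B3LYP-D3(BJ)/def2-SVP in the gas phase of the heavier-group carbon to carbonyl carbon path and that of the lighter-group carbon to carbonyl carbon path lie 0.1 kcal/mol apart, which counts as about the same. Can I name one path? The lighter-group carbon to carbonyl carbon path and the heavier-group carbon to carbonyl carbon path lie too close to name a winner.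

Now the saddle points, one question at a time. Which new bond has come further on each path? C4-C5 is further along than C6-C9 at the transition state of the lighter-group carbon to carbonyl carbon path. At the transition state of the heavier-group carbon to carbonyl carbon path, C4-C9 is further along than C6-C5. Where do the saddle points stand along the paths? The transition state is early in both paths.

And the two rings at the end? The reaction energy in electronic energy between the separate, relaxed molecules of the two sides at ωB97M-V/def2-TZVP//B3LYP-D3(BJ)/def2-SVP in the gas phase on the lighter-group carbon to carbonyl carbon path, -73.2 kcal/mol, and that on the heavier-group carbon to carbonyl carbon path, -73.7 kcal/mol, are about the same.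

One more pair of barriers remains. The barrier in electronic energy above the separated molecules at B3LYP-D3(BJ)/def2-SVP in the gas phase on the lighter-group carbon to carbonyl carbon path, 7.2 kcal/mol, and that on the heavier-group carbon to carbonyl carbon path, 6.3 kcal/mol, are about the same.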